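`CO/[CH:7]=[CH:4]/[CH:9]=[CH2:2].O=C/[CH:5]=[CH:1]/C(F)(F)F`

Six atoms make up the ring in which the bonds change: C2, C9, C4 and C7 of the diene `CO/[CH:7]=[CH:4]/[CH:9]=[CH2:2]`, and C1 and C5 of the alkene `O=C/[CH:5]=[CH:1]/C(F)(F)F`. The methoxy group stands on C7, and the other end of the diene, C2, is a methylene carbon. On the partner, C5 carries the aldehyde group and C1 the trifluoromethyl group. Whichever way the two molecules meet, two carbon-carbon bonds form, C9-C4 rises to a double bond, and C2-C9, C4-C7 and C1-C5 drop to a single bond.

The fork lies in which end meets which. On the ortho paths C2-C1 and C7-C5 are the new bonds, and the product ring has C7, with its methoxy group, joined to C5, with its aldehyde group: `CO/[CH:7]=[CH:4]/[CH:9]=[CH2:2].O=C/[CH:5]=[CH:1]/C(F)(F)F>>CO[C@H:7]1[CH:4]=[CH:9][CH2:2][C@H:1](C(F)(F)F)[C@H:5]1C=O`. On the meta paths C2-C5 and C7-C1 are the new bonds, and C7 is joined to C1, the carbon of the trifluoromethyl group: `CO/[CH:7]=[CH:4]/[CH:9]=[CH2:2].O=C/[CH:5]=[CH:1]/C(F)(F)F>>CO[C@H:7]1[CH:4]=[CH:9][CH2:2][C@@H:5](C=O)[C@@H:1]1C(F)(F)F`. Each pairing goes by two names, endo and exo, and the bonds that form are the same under both. That makes four products: endo ortho `CO[C@H:7]1[CH:4]=[CH:9][CH2:2][C@H:1](C(F)(F)F)[C@H:5]1C=O`, exo ortho `CO[C@@H:7]1[CH:4]=[CH:9][CH2:2][C@H:1](C(F)(F)F)[C@H:5]1C=O`, endo meta `CO[C@H:7]1[CH:4]=[CH:9][CH2:2][C@@H:5](C=O)[C@@H:1]1C(F)(F)F` and exo meta `CO[C@@H:7]1[CH:4]=[CH:9][CH2:2][C@@H:5](C=O)[C@@H:1]1C(F)(F)F`. The endo and exo products of one pairing differ in the configuration drawn at C7.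

Progress along a new bond is counted by its change in bond order, and bond orders are Wiberg bond orders in the IAO basis, at B3LYP-D3(BJ)/def2-SVP. Three questions stand open. How far has each new bond come at each transition state? What barrier does each path have? Does the pairing of the ends or the name endo or exo separate the barriers?

On the ortho side the calculation has C2-C1 at 2.07 Å and C7-C5 at 2.64 Å at the transition state of the endo ortho path. C2-C1 has made 45% of its change in bond order, and C7-C5 has made 15% of its change in bond order. The exo form then has C2-C1 at 2.04 Å and C7-C5 at 2.71 Å at the transition state of the exo ortho path. C2-C1 has made 45% of its change in bond order, and C7-C5 has made 16% of its change in bond order. On the meta side the optimised structures have C2-C5 at 2.22 Å and C7-C1 at 2.24 Å at the transition state of the endo meta path. C2-C5 has made 35% of its change in bond order, and C7-C1 has made 36% of its change in bond order. The exo form then has C2-C5 at 2.30 Å and C7-C1 at 2.21 Å at the transition state of the exo meta path. C2-C5 has made 33% of its change in bond order, and C7-C1 has made 37% of its change in bond order.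

With all four transition states in hand, the energies come next. The level is ωB97M-V/def2-TZVP//B3LYP-D3(BJ)/def2-SVP in the gas phase and the energies are given in electronic energy, unless something else is named; a barrier is counted from the separated molecules. In rising order of the barrier in electronic energy above the separated molecules at ωB97M-V/def2-TZVP//B3LYP-D3(BJ)/def2-SVP in the gas phase: the endo ortho path, 11.3 kcal/mol, and the exo ortho path, 12.1 kcal/mol, about the same; the endo meta path, 15.3 kcal/mol, and the exo meta path, 15.5 kcal/mol, about the same. Within the ortho pairing, the barrier in electronic energy above the separated molecules at ωB97M-V/def2-TZVP//B3LYP-D3(BJ)/def2-SVP in the gas phase of the endo ortho path and that of the exo ortho path lie 0.8 kcal/mol apart, which counts as about the same. The endo ortho path and the exo ortho path lie too close to name a winner. Across the two pairings, the barrier in electronic energy above the separated molecules at ωB97M-V/def2-TZVP//B3LYP-D3(BJ)/def2-SVP in the gas phase of the endo ortho path lies 4.0 kcal/mol below that of the endo meta path. For the exo form of the meta pairing, the barrier in electronic energy above the separated molecules at ωB97M-V/def2-TZVP//B3LYP-D3(BJ)/def2-SVP in the gas phase of the endo ortho path lies 4.2 kcal/mol below that of the exo meta path. The four paths show a range of 4.2 kcal/mol between the lowest and the highest value of the barrier in electronic energy above the separated molecules at ωB97M-V/def2-TZVP//B3LYP-D3(BJ)/def2-SVP in the gas phase in the series.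

What sets the four transition states apart in shape? On the ortho side, C7-C5 at the transition state of the endo ortho path, 2.64 Å, is longer than C2-C1, 2.07 Å, and at the transition state of the endo ortho path, C7-C5 is less advanced than C2-C1. For the exo form, C7-C5 at the transition state of the exo ortho path, 2.71 Å, is longer than C2-C1, 2.04 Å, and at the transition state of the exo ortho path, C7-C5 is less advanced than C2-C1. On the meta side, C2-C5 at the transition state of the endo meta path, 2.22 Å, and C7-C1, 2.24 Å, are about the same, and C7-C1 and C2-C5 are about equally far along at the transition state of the endo meta path. For the exo form, C7-C1 at the transition state of the exo meta path, 2.21 Å, is shorter than C2-C5, 2.30 Å, and C7-C1 and C2-C5 are about equally far along at the transition state of the exo meta path. Where do the four stand on the way from the separate molecules to the ring? The transition state is early in all four paths.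

The energies of the finished rings remain. Ring closure on the ortho side brings a reaction energy of -44.1 kcal/mol in electronic energy between the separate, relaxed molecules of the two sides at ωB97M-V/def2-TZVP//B3LYP-D3(BJ)/def2-SVP in the gas phase on the endo ortho path. Its exo partner comes to a reaction energy of -43.5 kcal/mol in electronic energy between the separate, relaxed molecules of the two sides at ωB97M-V/def2-TZVP//B3LYP-D3(BJ)/def2-SVP in the gas phase on the exo ortho path. The meta side has a reaction energy of -43.3 kcal/mol in electronic energy between the separate, relaxed molecules of the two sides at ωB97M-V/def2-TZVP//B3LYP-D3(BJ)/def2-SVP in the gas phase on the endo meta path. Next comes a reaction energy of -42.3 kcal/mol in electronic energy between the separate, relaxed molecules of the two sides at ωB97M-V/def2-TZVP//B3LYP-D3(BJ)/def2-SVP in the gas phase on the exo meta path.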